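Two bonds have to be made in `O=[N+]([O-])c1cccc([C:6]#[N+:2][S-:9])c1.CS[CH:4]=[CH2:1]>>CS[C@H:4]1[S:9][N:2]=[C:6](c2cccc([N+](=O)[O-])c2)[CH2:1]1`: C6-C1 and S9-C4. No bond has to be broken outright. C6-N2 is drawn as a triple bond on the left of the arrow and as a double bond on the right, and C1-C4 drops to a single bond. The reactant on the left carries a chain of three atoms, C6, N2 and S9, with a formal plus charge on N2 and a formal minus charge on S9. C6 bears a benzene ring, and the nitro group stands meta to C6 on that ring. The nitro group has formal charges of its own, drawn the same on both sides of the arrow. The other reactant offers two carbons: C4 carries the methylthio group and one hydrogen, and C1 is a methylene end.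

Reading the labels across the arrow, each end of the chain takes up one carbon: C6 takes the methylene end C1, and S9 takes C4, the carbon with the methylthio group. Three atoms of one reactant and two of the other thus close a five-membered ring made up of C6, N2, S9, C4 and C1. In that ring S9 is bonded to N2 and C4, N2 is double-bonded to C6, and C1 stands between C6 and C4 with both its hydrogens. No hydrogen moves. The product is drawn with no formal charge on N2 or S9. C4 now has two sulfur neighbours, S9 and the sulfur of the methylthio group, and it is drawn with a defined configuration.

How high is the barrier to making C6-C1 and S9-C4?

Energies are electronic, at B3LYP-D3(BJ)/def2-SVP; the barrier is counted from the complex of the two partners; each number in a solvent rests on single points at the gas-phase geometries and is set against the gas phase; 0.5 kcal/mol or less counts as about the same. The calculation gives a barrier of 11.3 kcal/mol in the gas phase. In the conductor-like model acetonitrile lowers the barrier by 0.1 kcal/mol and toluene lowers it by 0.1 kcal/mol: both count as about the same as in the gas phase. In SMD acetonitrile lowers the barrier by 0.4 kcal/mol and toluene lowers it by 0.3 kcal/mol: both count as about the same as in the gas phase. The conductor-like model and SMD lie within 0.5 kcal/mol of each other in the barrier, for each solvent. The charges are IAO charges. The labelled atoms are C6, N2 and S9 of the nitrophenyl reactant and C4 and C1 of the other reactant; at them C6-C1 and S9-C4 form, C6-N2 goes from a drawn triple bond to a drawn double bond, and C1-C4 drops to a single bond. Signs aside, the labelled atoms bear about as much charge at the transition state as at the reactant end of the path. Take 100 steps computed alike whose labelled atoms bear about as much charge, signs aside, at the transition state: acetonitrile in the conductor-like model lowers the barrier in 46 of them, leaves it about the same in 36 and raises it in 18; this step is among the 36 with about the same barrier; in SMD acetonitrile leaves this step's barrier about the same.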